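`CS[C:1](=[S:4])[O:6][C@@H:5](C(C)(C)C)[CH3:8]>>CS[C:1]([SH:4])=[O:6].CC(C)(C)[CH:5]=[CH2:8]`

`CS[C:1](=[S:4])[O:6][C@@H:5](CC#N)[CH3:8]>>CS[C:1]([SH:4])=[O:6].N#CC[CH:5]=[CH2:8]`

The two reactions drawn here belong to one class: read from left to right, each is a Chugaev elimination.

The reacting part is the same in the tert-butyl member and the cyanomethyl member: a methyl xanthate, in which the thiocarbonyl carbon C1 carries the double-bonded sulfur S4, a methylthio group and the oxygen O6, and O6 links C1 to the secondary carbon C5. C5 also bears one hydrogen and the methyl carbon C8, and H8 is one of the three hydrogens on C8. In each reaction H8-S4 forms, H8-C8 breaks and C5-O6 breaks. The reacting atoms S4, C1, O6, C5, C8 and H8 form a ring of six atoms at the transition state. In the same step C8-C5 rises to a double bond, O6-C1 rises to a double bond and C1-S4 drops to a single bond. The one group that is changed stands directly on C5, an atom that gives up its bond to O6: a tert-butyl group in the tert-butyl member, and in the cyanomethyl member a cyano group joined to C5 through a methylene carbon. Both reactions give one sulfur product, in which C1 carries O6 as a carbonyl oxygen, the methylthio group and S4, now bonded to the former H8. The other product is an alkene with its double bond between C5 and C8, and C5 still bears the changed group.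

No structure is optimised anew in the solvent model: the geometries are the gas-phase ones; a barrier means, for both members, the height above the reactant at its lowest located minimum; the barriers are given in electronic energy, all of them at B3LYP-D3(BJ)/def2-SVP; a gap is called only where it is larger than 1.0 kcal/mol. The tert-butyl member's barrier stands at 31.3 kcal/mol and the cyanomethyl member's at 39.7 kcal/mol in the gas phase; the tert-butyl member's is the lower by 8.4 kcal/mol. In a conductor-like polarizable continuum model of toluene one finds a barrier of 30.4 kcal/mol for the tert-butyl member and of 38.6 kcal/mol for the cyanomethyl member; the gap is 8.2 kcal/mol, and the lower barrier is the tert-butyl member's. The tert-butyl member's barrier moves by -0.9 kcal/mol from the gas phase to the conductor-like model of toluene, the cyanomethyl member's by -1.1 kcal/mol: the gap (the cyanomethyl member's barrier less the tert-butyl member's) goes from +8.4 kcal/mol to +8.2 kcal/mol and so moves by 0.2 kcal/mol. Taking the counted pairs of the class together, 75 pairs of 92 reactions, the sizes of the moves have these medians: 0.8 kcal/mol for a barrier, 0.3 kcal/mol for a gap; for eight of ten gaps the move is 0.6 kcal/mol or less; where the gap is called in the gas phase, in 56 pairs, the order holds in the conductor-like model of toluene in 51, turns in none and is too close to call in 5; this pair is one of those counted. When a further pair of the class is taken up, the gap in the gas phase stands for the gap in the conductor-like model of toluene, give or take 0.6 kcal/mol in eight cases of ten; a barrier by itself moves by 0.8 kcal/mol in the median, at least twice as far as a gap (0.3 kcal/mol); none of these numbers says how accurate the continuum model is. Here the gap moves by 0.2 kcal/mol, which is within the allowance of 0.6 kcal/mol; the tert-butyl member has the lower barrier in the gas phase and in the conductor-like model of toluene alike: the order holds.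

How often such an estimate holds was counted on some computed cases of the class; for further cases it may hold less often.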